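Let us read the step from the left: `CS[C:4]1=[C:6](C)[C@@H:1]2[CH:5]=[C:8](C)[C@H:3]1[O:10][C:11]2=O>>CS[c:4]1[cH:3][c:8](C)[cH:5][cH:1][c:6]1C.O=[C:11]=[O:10]`. C1 and C3 are the bridgeheads, and each carries one hydrogen. C1 holds the lactone carbonyl carbon C11, and C3 holds the ring oxygen O10. Beside C3 we find C4 with the methylthio group and C8 with a methyl group. Beside C1 we find C6 with a methyl group and C5 with a hydrogen. Two bonds break, C1-C11 and C3-O10. O10 and C11 leave as carbon dioxide, and O10-C11 gains double-bond character. What remains of the bicycle is its six-membered carbon ring, now drawn as a benzene ring.

The step drawn here, read from left to right, is a retro-Diels-Alder loss of carbon dioxide from the bicyclic adduct of a 2-pyrone and an alkyne.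

How high should the climb be, and how far down should the step go? The forecaster reasoned that two sigma bonds must partly rupture at the transition state. It thought that the donating methylthio and methyl groups should lower the barrier against an unsubstituted parent. The forecaster expected the new benzene ring and the strong double bonds of carbon dioxide to outweigh the two lost sigma bonds.

Now we fix the terms of the count: what follows is electronic energy at ωB97M-V/def2-TZVP on geometries from B3LYP-D3(BJ)/def2-SVP in the gas phase wherever nothing else is named, with each barrier counted from the reactant at its lowest located minimum. The saddle point of the step stands at a barrier of 21.4 kcal/mol in electronic energy above the reactant at its lowest located minimum at ωB97M-V/def2-TZVP//B3LYP-D3(BJ)/def2-SVP in the gas phase. The blind forecast of 27.0 kcal/mol for the barrier in electronic energy above the reactant at its lowest located minimum at ωB97M-V/def2-TZVP//B3LYP-D3(BJ)/def2-SVP in the gas phase came out 5.6 kcal/mol too high.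

Let us walk through the kinds of energy for this same saddle point. With zero-point energy we reach a barrier of 19.4 kcal/mol in electronic energy with zero-point energy above the reactant at its lowest located minimum at ωB97M-V/def2-TZVP//B3LYP-D3(BJ)/def2-SVP in the gas phase. Enthalpy gives a barrier of 19.6 kcal/mol in enthalpy above the reactant at its lowest located minimum at ωB97M-V/def2-TZVP//B3LYP-D3(BJ)/def2-SVP in the gas phase. Free energy brings us to a barrier of 19.0 kcal/mol in free energy (harmonic, 1 atm) above the reactant at its lowest located minimum at ωB97M-V/def2-TZVP//B3LYP-D3(BJ)/def2-SVP in the gas phase. Grimme's treatment gives each vibration an entropy between that of a harmonic oscillator and that of a free rotor, closer to the rotor the softer the vibration, while zero-point energy and enthalpy stay harmonic. With that treatment the board shows a barrier of 19.1 kcal/mol in free energy (low modes after Grimme, 1 atm) above the reactant at its lowest located minimum at ωB97M-V/def2-TZVP//B3LYP-D3(BJ)/def2-SVP in the gas phase. The standard state comes next, and there we write down a barrier of 19.0 kcal/mol in free energy (harmonic, 1 M) above the reactant at its lowest located minimum at ωB97M-V/def2-TZVP//B3LYP-D3(BJ)/def2-SVP in the gas phase and a barrier of 19.1 kcal/mol in free energy (low modes after Grimme, 1 M) above the reactant at its lowest located minimum at ωB97M-V/def2-TZVP//B3LYP-D3(BJ)/def2-SVP in the gas phase.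

From where do we count? A single molecule enters this step, and so far each count began at its lowest located minimum. The path also has a starting point of its own, and from it we count a barrier of 20.5 kcal/mol in electronic energy above the minimum at the reactant end of the path at ωB97M-V/def2-TZVP//B3LYP-D3(BJ)/def2-SVP in the gas phase.

Where does the step lead? The step ends on a reaction energy of -44.6 kcal/mol in electronic energy between the minima at the two ends of the path at ωB97M-V/def2-TZVP//B3LYP-D3(BJ)/def2-SVP in the gas phase. We also read a reaction energy of -50.3 kcal/mol in electronic energy between the minima at the two ends of the path at B3LYP-D3(BJ)/def2-SVP in the gas phase. Next comes a reaction energy of -38.9 kcal/mol in electronic energy between the separate, relaxed molecules of the two sides at ωB97M-V/def2-TZVP//B3LYP-D3(BJ)/def2-SVP in the gas phase. The blind forecast of -38.0 kcal/mol for the reaction energy in electronic energy between the separate, relaxed molecules of the two sides at ωB97M-V/def2-TZVP//B3LYP-D3(BJ)/def2-SVP in the gas phase came out 0.9 kcal/mol too high, which counts as a hit.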